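`C[C@@H:6]1[O:1][C:9](=O)[CH2:2][CH:5]=[C:4]1c1cc(F)cc(F)c1`

As drawn, a methyl group and one hydrogen sit on C6, which is the stereogenic centre of the molecule. C6 is bonded to O1 on one side and to C4 on the other. C4 carries a phenyl ring with fluorine atoms at both meta positions, and it is joined by a double bond to C5, which bears one hydrogen. C2 is a methylene carbon between C5 and C9. C9 is a carbonyl carbon, bonded to its exocyclic oxygen, to C2 and to O1. The reactant is thus a six-membered cyclic ester with one oxygen atom and one carbon-carbon double bond in the ring. With its reacting atoms labelled, it is `C[C@@H:6]1[O:1][C:9](=O)[CH2:2][CH:5]=[C:4]1c1cc(F)cc(F)c1`.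

The whole change is written `C[C@@H:6]1[O:1][C:9](=O)[CH2:2][CH:5]=[C:4]1c1cc(F)cc(F)c1>>C/[CH:6]=[C:4](\c1cc(F)cc(F)c1)[CH:5]=[CH2:2].O=[C:9]=[O:1]`. The ring comes apart at two places: C2-C9 breaks and C6-O1 breaks. C2-C5 rises to a double bond, C4-C6 rises to a double bond and O1-C9 rises to a double bond, while C5-C4 drops to a single bond.

Two molecules leave this step. One is carbon dioxide, `O=[C:9]=[O:1]`, built from C9, O1 and the exocyclic oxygen of the carbonyl group. The other is the diene `[CH2:2]=[CH:5]/[C:4](=[CH:6]/C)c1cc(F)cc(F)c1`, whose four-carbon chain runs C2, C5, C4, C6. C2 is now its methylene end and C5 still bears one hydrogen. The difluorophenyl group stays on C4, an inner carbon of the diene. The methyl group stays on C6, which is now a double-bond carbon and the far end of the chain. As drawn, the methyl group and the difluorophenyl group stand on the same side of the C4-C6 double bond.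

A card of this reaction's class is counted over 55 reactions that we have computed ourselves, each with a path that joins its two ends; each is, as drawn, a retro-hetero-Diels-Alder loss of carbon dioxide from a 3,6-dihydro-2-pyranone to a diene; all of them are computed here along the path that forms the new stereogenic double bond in the (Z) form, and start from a 3,6-dihydro-2-pyranone with groups at position 6 and on the double bond; of this reaction the same holds, and the card was counted without it. At ωB97M-V/def2-TZVP//B3LYP-D3(BJ)/def2-SVP in the gas phase, all energies are electronic; a barrier counts from the minimum at the reactant end of the path. Eight of ten barriers of the card lie between 42.1 kcal/mol and 50.2 kcal/mol; the median, 46.4 kcal/mol, is the estimate for this reaction. With each member left out in turn, the median of the others misses its barrier by 2.9 kcal/mol on the mean and comes within two kcal/mol for 31% of them. Computed for this reaction itself, the barrier is 41.1 kcal/mol. That lies under the lower end of the span of the card's middle eight tenths. At 5.3 kcal/mol too high, the estimate's miss is larger than the card's mean error of 2.9 kcal/mol. At the saddle point, for C2-C9 eight of ten of the card's reactions have 1.72 Å to 1.79 Å; their median, the estimate, is 1.76 Å, and the calculation gives 1.75 Å, 0.01 Å from it; for C6-O1 eight of ten of the card's reactions have 2.19 Å to 2.29 Å; their median, the estimate, is 2.25 Å, and the calculation gives 2.19 Å, 0.06 Å from it. Judged by how far the bond changes have come, the transition state is central.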